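`COC(=O)[CH2:8][C:1]1([N+:9](C)(C)[O-:5])CCC1`

The bonds to make and break are H8-O5, H8-C8 and C1-N9, and you read them straight off this reaction: `COC(=O)[CH2:8][C:1]1([N+:9](C)(C)[O-:5])CCC1>>COC(=O)[CH:8]=[C:1]1CCC1.C[N:9](C)[OH:5]`. The step drawn here, read from left to right, is a Cope elimination. What is the molecule on the left? It is a methyl ester whose alpha carbon, C8, is a methylene group joined to C1 of a cyclobutane ring. C1 is a quaternary ring carbon: it bears C8, two ring methylene groups and N9. And N9? It is the nitrogen of an amine oxide, with two methyl groups and O5, a formal plus charge on N9 and a formal minus charge on O5. Which hydrogen is on the move? H8 is one of the two hydrogens on C8, and O5 takes it in the same step that breaks C1-N9. What is new on the right? C8-C1 rises to a double bond, and C8 now bears the ester group and one hydrogen. The second product is dimethylhydroxylamine, neutral at N9 and O5, with the former H8 on O5. The class here is one where one molecule passes through the saddle point; the barriers stand above the reactant at its lowest located minimum, and B3LYP-D3(BJ)/def2-SVP, gas phase, supplied energies, geometries and harmonic frequencies. Vibrations keep half a quantum each even at absolute zero: the zero-point energy; its change on the way to the saddle point goes into the barrier. This step's correction, -3.3 kcal/mol, is the barrier with zero-point energy, 6.8 kcal/mol, less the electronic barrier, 10.1 kcal/mol. Counted over 86 of the class's steps, the correction has a median of -4.3 kcal/mol; the middle four fifths reach from -4.8 kcal/mol to -3.6 kcal/mol; the step told here lies over that range. With only the electronic barrier of a further step in hand: take off 4.3 kcal/mol, keep 0.7 kcal/mol as margin; at least four of five counted steps lay inside. Tried on this step: 10.1 kcal/mol with 4.3 kcal/mol taken off comes to 5.8 kcal/mol; the calculation gives 6.8 kcal/mol: 1.0 kcal/mol off, outside the margin.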